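At the reactant end of the path, before any bond has started to change, two partners are present and each is still whole. The reaction as drawn is `Br[C:8]#[CH:3].C[BH:5]C>>C[B:5](C)[C:8](Br)=[CH2:3]`. The step drawn here, read from left to right, is a hydroboration of an alkyne by a free monomeric borane, boron and hydrogen adding to one side over four centres.

What is the alkyne? It is bromoacetylene, `Br[C:8]#[CH:3]`. C8 and C3 are joined by a triple bond. C8 carries a bromine atom, and C3 carries one hydrogen atom. No bond to that hydrogen forms or breaks in this step, and C3 carries no other group.

What is the borane? It is dimethylborane, `C[BH:5]C`. B5 carries two methyl groups and the hydrogen H5, and these three are all the atoms attached to boron as drawn.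

Which bonds must form? Two of them: C8-B5 joins boron to the carbon that bears bromine, and C3-H5 joins the transferred hydrogen to the carbon that bears hydrogen already.

Which bond must break? One: B5-H5 breaks, and H5 passes from boron to C3. The four atoms C8, C3, B5 and H5 are therefore the reacting atoms of the step.

What is left at the product end? The product is `C[B:5](C)[C:8](Br)=[CH2:3]`. C8 now carries bromine and B5 and is doubly bonded to C3. The bond C8-C3 is triple in the alkyne and double in the product. C3 carries two hydrogen atoms, the original one and the former H5, and so forms a methylene end.

What do the reacting atoms bear that takes no part in the bond changes? On C8 there is the bromine atom, drawn on that carbon at both ends of the step, and the carbon-bromine bond is drawn alike on both sides. On B5 there are the two methyl groups, drawn on boron at both ends as well, and B5 has C8 in place of H5 in the product. Bromine and boron thus end on one and the same carbon, with the methylene end next to it.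

A bond's progress is the share made of its change in Wiberg bond order from end to end of the path; the energies, electronic, in the gas phase, at B3LYP-D3(BJ)/def2-SVP, count from the complex of the two partners. 6.4 kcal/mol is the barrier, -58.9 kcal/mol the reaction energy. The saddle point in numbers: C8-B5 1.91 Å (bond order 0.42), C3-H5 2.02 Å (bond order 0.07) and B5-H5 1.24 Å (bond order 0.83). At the saddle point the three forming and breaking bonds have come 20% of their way on the mean; its class, 92 steps computed alike, has a median of 28%, with eight of ten from 21% to 34%: this step lies at the lower edge of that span, within a point of its end. Up to a reaction energy of -48.9 kcal/mol, their median, these steps make up the more downhill half, with saddle points at a median of 26%; the other half at 29%: 3 points apart, the more downhill half the less far along, but step by step the tie is weak (a correlation of +0.27 between reaction energy and progress; under +0.50): in this class the two halves do not part clearly; this step is of the more downhill half. Three classes computed alike, in the order of their median reaction energies, each with that median and with the median of how far the bonds have come at its saddle points: this step's class, 92 steps: -48.9 kcal/mol, 28%; a [2+2] cycloaddition of a ketene with an alkene to a cyclobutanone, 53 steps: -28.4 kcal/mol, 41%; an uncatalysed transfer of two hydrogens from an alcohol to a carbonyl group, 133 steps: +6.0 kcal/mol, 51%. On a next step of this step's class allow for 7 points to either side of the class's median: eight of ten or more of its steps lie within that.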